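Reading the groups off `Cl[C:3]1=[CH:9][CH2:1][N:6]=[N:4][C@@H:5]1c1ccccc1>>Cl/[C:3]([CH:9]=[CH2:1])=[CH:5]\c1ccccc1.[N:6]#[N:4]`: the phenyl group sits on C5, which also carries one hydrogen and is a stereocentre as drawn. C5 is bonded to N4. On the other side of the nitrogen pair, C1 is a plain methylene bonded to N6, with no group on it. The chlorine stands on C3, next to C5, and C3 is double-bonded to C9, a carbon with one hydrogen that links on to C1. The ring holding the nitrogens has six atoms, four carbons and two nitrogens, and its two nitrogens are joined by a double bond. Two bonds break in this step, C1-N6 and C5-N4, and the ring opens. N4-N6 rises to a triple bond and the nitrogen pair leaves as dinitrogen. In the carbon chain that remains, C9-C3 drops to a single bond, while C1-C9 and C3-C5 each rise to a double bond. The organic product is an open-chain diene with a terminal methylene at C1 and a new stereogenic double bond at C3-C5.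

We have computed 48 reactions of this reaction's class ourselves and counted them into a card (the numbers of one class's reactions, counted together); as drawn, each of them is a retro-Diels-Alder loss of dinitrogen from a 3,6-dihydropyridazine to a diene; they all start from a 3,6-dihydropyridazine with groups beside nitrogen and on the double bond; for each the path counted is the one that forms the new stereogenic double bond in the (Z) form. The level is ωB97M-V/def2-TZVP//B3LYP-D3(BJ)/def2-SVP in the gas phase, the energies are electronic, and a barrier counts from the minimum at the reactant end of the path. Eight of ten barriers of the card lie between 11.0 kcal/mol and 16.7 kcal/mol; the median is 14.0 kcal/mol. The card's test on itself: each member is left out in turn and given the median of the others; the mean absolute error is 2.1 kcal/mol, and 40% of the estimates lie within two kcal/mol. Estimated from the other members alone, this reaction's barrier is 14.0 kcal/mol. This reaction's barrier from the calculation itself is 11.0 kcal/mol. Of the card's barriers eight in ten fill a range, and this one lies at its lower edge, within 0.1 kcal/mol of that end. The estimate is 3.0 kcal/mol too high; this miss is larger than the card's mean error, 2.1 kcal/mol. Of the two breaking bonds the card counts, in each reaction, the shorter and the longer; at the saddle point, in eight of ten of the card's reactions the shorter breaking bond (C1-N6 here) measures between 1.71 Å and 1.84 Å; the card's estimate is 1.80 Å, the calculated length 1.70 Å; in eight of ten of the card's reactions the longer breaking bond (C5-N4 here) measures between 1.85 Å and 1.97 Å; the card's estimate is 1.88 Å, the calculated length 1.92 Å.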